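`CC[n:1]1[n:4][c:8](C(F)F)[o:9][c:2]1=O`

An ethyl group sits on N1, a difluoromethyl group on C8 and a carbonyl oxygen on C2 in the step `CC[n:1]1[n:4][c:8](C(F)F)[o:9][c:2]1=O>>CC[N-:1][N+:4]#[C:8]C(F)F.O=[C:2]=[O:9]`. The step drawn here, read from left to right, is a loss of carbon dioxide from a 1,3,4-oxadiazol-2(3H)-one to a nitrile imine. The reactant `CC[n:1]1[n:4][c:8](C(F)F)[o:9][c:2]1=O` is a five-membered ring of two adjacent nitrogens, two carbons and one oxygen. Within this ring, N1 is bonded to C2 and to N4, N4 is joined to C8 by a double bond, and O9 bridges C8 and C2. Two bonds break: C8-O9 is lost at the carbon that bears the difluoromethyl group, and N1-C2 is lost at the carbonyl carbon. The ring opens at these two places and gives two separate molecules. One product is carbon dioxide, `O=[C:2]=[O:9]`, in which C2 holds O9 and the carbonyl oxygen. C2-O9, a single bond in the ring, rises to a double bond. The other product is the open-chain nitrile imine `CC[N-:1][N+:4]#[C:8]C(F)F`. N1 carries the ethyl group and a formal negative charge, and N4 carries a formal positive charge. C8-N4 is drawn there as a triple bond, and C8 has the difluoromethyl group as its other partner. Neither product holds a bond between atoms that were unbonded in the reactant. Each reaction energy is taken between the separate, relaxed molecules of the two sides; one set of geometries, optimised at B3LYP-D3(BJ)/def2-SVP, serves both levels; electronic energies in the gas phase are used throughout. From B3LYP/def2-SVP to B3LYP-D3(BJ)/def2-SVP this step's reaction energy goes from 42.5 kcal/mol to 46.7 kcal/mol: a shift of +4.2 kcal/mol. Over 111 counted steps of this class, the same change of level shifts the reaction energy by +4.6 kcal/mol in the median, by +3.9 kcal/mol to +5.1 kcal/mol in eight of ten; this step, one of those counted, lies inside that span. With a further step of this class in hand, the class's rule gives its reaction energy at B3LYP-D3(BJ)/def2-SVP as the one at B3LYP/def2-SVP plus 4.6 kcal/mol, usually to within 0.7 kcal/mol (how far the span above reaches from its median); it is the shift's spread that the margin measures: how near either level comes to the true value is another matter. Applied to this step, the rule turns 42.5 kcal/mol into 47.1 kcal/mol (plus 4.6 kcal/mol); the calculation at B3LYP-D3(BJ)/def2-SVP has 46.7 kcal/mol, a gap of 0.4 kcal/mol, inside the margin.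

How often such an estimate holds was counted on some computed cases of the class; for further cases it may hold less often.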